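Problem: for the step `C=C(O)[CH:2](C)C[CH:4]1C[O:6]1>>C=C(O)[C:2]1(C)C[CH:4]1C[OH:6]`, find the height of the barrier and the reaction energy. The convention of the answer is this: what follows is electronic energy at B3LYP-D3/TZVP in the gas phase wherever nothing else is named, with each barrier counted from the reactant as the data set optimised it on its own. The RGD1 data set reports no path followed from this saddle point at a DFT level; it assigned the saddle point to this reaction with a trained classifier; the energies, at B3LYP-D3/TZVP, are the set's own, and the bond orders and charges are ours, at B3LYP-D3(BJ)/def2-SVP on the set's geometries.

The solution begins with the drawn structures. The reactant `C=C(O)[CH:2](C)C[CH:4]1C[O:6]1` holds an epoxide ring made of C4, O6 and a methylene carbon. C2 carries H2, a methyl group and the carbon of the enol group, and one methylene group joins C2 to C4. In the product `C=C(O)[C:2]1(C)C[CH:4]1C[OH:6]` a three-membered carbon ring holds C2, that methylene carbon and C4, and O6 carries the former H2 as a hydroxyl group on the former epoxide methylene carbon. Four bonds must therefore change. C4-C2 forms and O6-H2 forms. C2-H2 breaks and C4-O6 breaks. The four reacting atoms C2, H2, O6 and C4 make a ring of four atoms at the transition state.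

How high is the barrier? The forecaster reasoned, mistakenly, that nothing in the reactant prepares C2 to give up its hydrogen, when C2-H2 is in fact allylic, next to the double bond of the enol. It thought that the enol oxygen could not deliver the hydrogen itself. The forecaster argued that opening the epoxide would help, but that closing a new three-membered ring should take back much of that help. A hydrogen shift inside a four-atom ring was expected to be awkward in shape, so the forecaster expected a very high barrier. The calculation gives a barrier of 65.0 kcal/mol in electronic energy at B3LYP-D3/TZVP in the gas phase (above the reactant as the data set optimised it on its own). On the barrier: the blind forecast of 72.0 kcal/mol for the barrier in electronic energy at B3LYP-D3/TZVP in the gas phase (above the reactant as the data set optimised it on its own) came out 7.0 kcal/mol too high.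

What does the transition state look like? The forecaster pictured H2 roughly in the middle between C2 and O6, and it expected the new bond from oxygen to hydrogen to be stretched beyond its value in the product. The forecaster thought that the ring closure would come behind the hydrogen shift, so the new carbon-carbon contact should be long. At the saddle point the calculation gives lengths of 1.91 Å for C4-C2 and 1.63 Å for O6-H2 and 1.20 Å for C2-H2 and 2.29 Å for C4-O6 at the transition state. On the carbon-carbon distance: the forecast of 2.20 Å for C4-C2 came out 0.29 Å too long. On the distance from oxygen to hydrogen: the forecast of 1.35 Å for O6-H2 came out 0.28 Å too short.

How far has each bond changed at the saddle point? For the terms, by bond order is meant the Wiberg bond order in the IAO basis, by charge the IAO charge, at B3LYP-D3(BJ)/def2-SVP on the data set's geometries. The epoxide bond stands apart from the other three: C4-O6 has made 81% of its change in bond order at the transition state, and C4-O6 is further along than C4-C2 at the transition state. For the two bonds to hydrogen, at the transition state, C4-O6 is further along than C2-H2, and at the transition state, O6-H2 is less advanced than C4-O6. The shares of the other three bonds are as follows: C4-C2 has made 38% of its change in bond order at the transition state, O6-H2 has made 22% of its change in bond order, and C2-H2 has made 31% of its change in bond order. By these shares, the forecaster's guess that the ring closure would come behind the hydrogen shift did not hold. Over the whole set, on average the four forming and breaking bonds stand at 43% of their change in bond order, and this is a central transition state. With the epoxide bond opened to this degree, the charges on its two atoms are the next thing to ask about. The calculation puts -0.69 e on O6 at the transition state and 0.05 e on C4.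

What remains is the balance between the two sides. One three-membered ring is given up and another is made, and a bond from carbon to hydrogen is exchanged for one from oxygen to hydrogen. The calculation gives a reaction energy in electronic energy at B3LYP-D3/TZVP in the gas phase (between the molecules of the two sides, each as the data set optimised it on its own) that comes to -4.8 kcal/mol. For the way back it gives a reverse barrier of 69.8 kcal/mol in electronic energy at B3LYP-D3/TZVP in the gas phase (above the product as the data set optimised it on its own).

Answer: a barrier of 65.0 kcal/mol in electronic energy at B3LYP-D3/TZVP in the gas phase (above the reactant as the data set optimised it on its own); a reaction energy of -4.8 kcal/mol in electronic energy at B3LYP-D3/TZVP in the gas phase (between the molecules of the two sides, each as the data set optimised it on its own).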